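The ring of atoms in which the bonds change has five members at the saddle point of this step, `CCOC(=O)[C:5]#[N+:4][O-:7].FC(F)(F)[C:3]#[C:9]C(F)(F)F>>CCOC(=O)[c:5]1[n:4][o:7][c:9](C(F)(F)F)[c:3]1C(F)(F)F`: C5, N4, O7, C9 and C3. The step drawn here, read from left to right, is a 1,3-dipolar cycloaddition of a nitrile oxide to an alkyne.

What must happen, going by the structures alone? In `CCOC(=O)[C:5]#[N+:4][O-:7]` the ester group stands on C5, C5 is triply bonded to N4, and N4 carries O7, with a formal positive charge on N4 and a formal negative charge on O7. In `FC(F)(F)[C:3]#[C:9]C(F)(F)F` C3 and C9 are joined by a triple bond, and each bears a trifluoromethyl group. Two bonds form: C5-C3 closes the ring at one end and O7-C9 closes it at the other. In `CCOC(=O)[c:5]1[n:4][o:7][c:9](C(F)(F)F)[c:3]1C(F)(F)F` the ester group stands on C5, and a trifluoromethyl group stands on each of C3 and C9.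

Where do the structures of the calculation come from? The saddle point and the minima on both sides were optimised at B3LYP-D3(BJ)/def2-SVP in gas phase, and PBE0-D3(BJ)/def2-SVP and PBE0-D3(BJ)/def2-TZVP are single points on those geometries. What does each of these other levels do to the barrier? For all that comes next, unless something else is named, an energy here is an electronic energy at B3LYP-D3(BJ)/def2-SVP in the gas phase and a barrier is counted from the separated molecules.

Take PBE0-D3(BJ)/def2-SVP first, where the basis set stays and the functional is another one. In electronic energy in the gas phase, the change from B3LYP-D3(BJ)/def2-SVP to PBE0-D3(BJ)/def2-SVP//B3LYP-D3(BJ)/def2-SVP moves the barrier, counted from the separated molecules, by 0.4 kcal/mol: the two values count as about the same.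

What happens at PBE0-D3(BJ)/def2-TZVP, where the basis set is another one as well? In electronic energy in the gas phase, the change from B3LYP-D3(BJ)/def2-SVP to PBE0-D3(BJ)/def2-TZVP//B3LYP-D3(BJ)/def2-SVP raises the barrier, counted from the separated molecules, by 4.3 kcal/mol.

How high is the barrier itself at each of them? Level after level on the same structures (the saddle point and the minima on both sides, from B3LYP-D3(BJ)/def2-SVP), the barrier in electronic energy above the separated molecules in the gas phase reads 5.7 kcal/mol at B3LYP-D3(BJ)/def2-SVP, 6.1 kcal/mol at PBE0-D3(BJ)/def2-SVP and 10.0 kcal/mol at PBE0-D3(BJ)/def2-TZVP.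

What of the whole step, from the two reactants to the ring of `CCOC(=O)c1noc(C(F)(F)F)c1C(F)(F)F`? The calculation gives the step a reaction energy that comes to -84.9 kcal/mol in electronic energy between the separate, relaxed molecules of the two sides at B3LYP-D3(BJ)/def2-SVP in the gas phase. Next comes a reaction energy that comes to -92.5 kcal/mol in electronic energy between the separate, relaxed molecules of the two sides at PBE0-D3(BJ)/def2-SVP//B3LYP-D3(BJ)/def2-SVP in the gas phase. Then comes a reaction energy that comes to -86.6 kcal/mol in electronic energy between the separate, relaxed molecules of the two sides at PBE0-D3(BJ)/def2-TZVP//B3LYP-D3(BJ)/def2-SVP in the gas phase.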